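How high is the barrier in this step, and what does its transition state look like?

Let us go at it the way a forecaster did, beginning with what it could see and what it could not. It had the two structures, the bonds that change, the level and the medium. It had no number from the calculation. The step as drawn is `C[B:5](C)[CH2:4]/[CH:9]=[CH:8]/c1ccccc1Cl>>C[B:5](C)[C@@H:8](c1ccccc1Cl)[CH:9]=[CH2:4]`. As drawn, from left to right, this step is a 1,3-borotropic shift of an allylboron compound.

Read the reactant along its chain. Boron, B5, carries two methyl groups and is bonded to C4, the methylene end of a three-carbon chain. C4 is joined to C9, C9 is double-bonded to C8, and C8 carries the benzene ring, which has a chlorine on the ring carbon next to the point of attachment. In the product, boron is bonded to C8, which keeps its ring, and C9 and C4 form a vinyl group. So B5-C8 forms and B5-C4 breaks, while C4-C9 rises to a double bond and C9-C8 drops to a single bond.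

The forecaster reasoned that the empty orbital on boron would engage the double bond, so that the old boron-carbon bond would weaken as the new one formed. It reasoned that no high-energy intermediate should appear. It judged that the shift should run uphill because the conjugation of the double bond with the ring would be lost. It concluded that the transition state should be late and lie toward the product. It expected the lost conjugation to raise the barrier somewhat. The forecaster expected B5-C8 to be the shorter of the two bonds at the transition state, and it expected both to stay long against a normal boron-carbon single bond.

Now to the calculation, with one convention settled at the start: unless something else is named, an energy here is a free energy (harmonic, 1 M) at ωB97M-V/def2-TZVP on geometries from B3LYP-D3(BJ)/def2-SVP in the gas phase, and a barrier is counted from the reactant at its lowest located minimum. How high is the climb? The calculation finds a barrier in free energy (harmonic, 1 M) above the reactant at its lowest located minimum at ωB97M-V/def2-TZVP//B3LYP-D3(BJ)/def2-SVP in the gas phase that comes to 15.8 kcal/mol. The blind forecast of 16.0 kcal/mol for the barrier in free energy (harmonic, 1 M) above the reactant at its lowest located minimum at ωB97M-V/def2-TZVP//B3LYP-D3(BJ)/def2-SVP in the gas phase came out 0.2 kcal/mol too high, which counts as a hit. For the step as a whole there is a reaction energy in free energy (harmonic, 1 M) between the separate, relaxed molecules of the two sides at ωB97M-V/def2-TZVP//B3LYP-D3(BJ)/def2-SVP in the gas phase that comes to 1.6 kcal/mol. The path runs in one stage.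

Next comes the geometry of the saddle point. For the new bond the optimised structure has a B5-C8 distance of 1.80 Å at the transition state. The forecast of 2.10 Å for B5-C8 came out 0.30 Å too long. Then comes a B5-C8 distance of 1.61 Å at the product end of the path. For the old bond we have a B5-C4 distance of 1.59 Å at the reactant end of the path and a B5-C4 distance of 1.91 Å at the transition state. The forecast of 2.25 Å for B5-C4 came out 0.34 Å too long.

Lengths alone leave the electrons out, and for those we need a definition: by bond order is meant the Wiberg bond order in the IAO basis, by charge the IAO charge, at B3LYP-D3(BJ)/def2-SVP. Start with the atom that moves, which has 0.35 e on B5 at the reactant end of the path and 0.21 e on B5 at the transition state. For the carbon that gives up boron there are -0.38 e on C4 at the reactant end of the path and -0.29 e on C4 at the transition state. For the carbon that takes it up there are -0.16 e on C8 at the reactant end of the path and -0.19 e on C8 at the transition state.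

Now the bonds themselves. The two bonds to boron appear as B5-C8 with a bond order of 0.59 and B5-C4 with a bond order of 0.51. In the carbon chain we find C4-C9 with a bond order of 1.35 and C9-C8 with a bond order of 1.19. How far have the bonds to boron come? B5-C8 has made 63% of its change in bond order. B5-C4 has made 49% of its change in bond order. On average the two forming and breaking bonds stand at 56% of their change in bond order. Beside these stands a synchronicity of 0.88 at the transition state. As to the look of the saddle point, the blind forecast that the transition state would be late does not hold: this is a central transition state.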